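Let us start with what is drawn. The reactant `N#Cc1ccc(/[CH:4]=[CH:2]/[CH:7]=[CH:8]\[CH:9]=[CH2:5])cc1` is an open chain of six carbons, running C4, C2, C7, C8, C9, C5, with three double bonds drawn along it. C4 carries the phenyl ring, and that ring has a cyano group at the position opposite the chain. C5, at the other end, is a plain methylene end with nothing but hydrogens on it. The product is `N#Cc1ccc([C@@H:4]2[CH2:5][CH:9]=[CH:8][CH:7]=[CH:2]2)cc1`: a six-membered ring in which C4 is now a saturated carbon, still holding the aryl group, and C5 is a saturated methylene next to it.

So one new bond is needed, and the rest is a shift of double bonds. C5-C4 forms. C2-C4 drops to a single bond, and so do C8-C7 and C5-C9. C7-C2 rises to a double bond, and likewise C9-C8.

What would we say with only these drawings in hand? The forecaster reasoned that the aryl group would extend the conjugation of the reactant, and it reasoned that the same group would also stabilise the transition state. It thought that these two effects would roughly cancel. For the height of the climb it expected a closure of the bare chain to set the scale, with the aryl group expected to trim something off. On position, the forecaster argued that a closure trading a pi bond for a sigma bond should pull the transition state toward the reactant side, but it judged that the forming bond would still be long there and the guess was central. It also expected a single event with one transition state.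

Now we walk along the path, and we need our conventions on the board. For the energies: unless something else is named, an energy here is an electronic energy at B3LYP-D3(BJ)/def2-SVP in the gas phase, and a barrier is counted from the minimum at the reactant end of the path. For the bonds, the bond orders are of Wiberg's kind, in the IAO basis.

We keep our eyes on the two chain ends, C4 and C5. Close to the start, at 5% of the stretch of the path in which the bonds change the electronic energy at B3LYP-D3(BJ)/def2-SVP in the gas phase is 10.7 kcal/mol above the minimum at the reactant end of the path, with C5-C4 at 2.73 Å (bond order 0.08).

Next we look at the same pair of carbons at the top of the profile, where at 46% of that stretch the energy is 18.8 kcal/mol, with C5-C4 at 2.28 Å (bond order 0.39). In the calculation, the transition state comes at 46% of the stretch of the path in which the bonds change. The position, then: the blind forecast that the transition state would be central does not hold: judged by how far the bond changes have come, the transition state is early.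

How high is the top? The path's own profile shows a barrier of 18.8 kcal/mol in electronic energy above the minimum at the reactant end of the path at B3LYP-D3(BJ)/def2-SVP in the gas phase. A single-point energy on the same geometries yields a barrier of 21.1 kcal/mol in electronic energy above the minimum at the reactant end of the path at ωB97M-V/def2-TZVP//B3LYP-D3(BJ)/def2-SVP in the gas phase. Against the first of these, the blind forecast of 26.0 kcal/mol for the barrier in electronic energy above the minimum at the reactant end of the path at B3LYP-D3(BJ)/def2-SVP in the gas phase lies 7.2 kcal/mol over the calculated value.

What remains is the shape of the path as a whole. The blind forecast that the path would run in one stage holds: along the path the bonds change in one stage.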